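Read the groups off the drawing and believe nothing else yet: in `FC(F)(F)[C@H:2]([CH:8]=[CH2:9])[CH2:4][C:6](C(F)(F)F)=[CH2:7]>>FC(F)(F)/[CH:2]=[CH:8]/[CH2:9][CH2:7][C:6](C(F)(F)F)=[CH2:4]` a trifluoromethyl group sits on C2, which also bears a hydrogen and the vinyl unit of C8 and C9. C4 is a methylene carbon bonded to both C2 and C6. C6 carries the second trifluoromethyl group and the methylene end C7.

As drawn, from left to right, this step is a Cope rearrangement.

What must change? C9-C7 forms and C2-C4 breaks. C8-C2 rises to a double bond, and so does C4-C6. C9-C8 drops to a single bond, and so does C6-C7. On the right-hand side the trifluoromethyl group on C2 stands on a double bond, and the one on C6 stands on a double bond to C4.

What should one expect from these structures? The forecaster reasoned that trifluoromethyl groups would not stabilise the six-membered array the way donor or radical-stabilizing groups would. It expected a barrier close to that of the same step without the two trifluoromethyl groups, perhaps a little lower. The forecaster assumed that the two bond changes would be coupled through the cyclic array, so that the path would run in one stage. The forecaster reasoned that the group on C2 would push C2-C4 to change before C9-C7, since that group should stabilise the new double bond at C2. The transition state should be central, since a nearly thermoneutral step should lie roughly midway.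

Now the path itself. Energies are given in electronic energy at B3LYP-D3(BJ)/def2-SVP in the gas phase and a barrier is counted from the minimum at the reactant end of the path, unless something else is named, and by bond order is meant the Wiberg bond order in the IAO basis.

Where do C9 and C7 stand, and C2 and C4, near the start of the stretch? At 2% of the stretch of the path in which the bonds change, the electronic energy at B3LYP-D3(BJ)/def2-SVP in the gas phase is 9.7 kcal/mol above the minimum at the reactant end of the path, with C9-C7 at 2.58 Å (bond order 0.06), C2-C4 at 1.60 Å (0.92).

Where does the transition state lie? The transition state lies at 50% of the stretch of the path in which the bonds change.

What do C9-C7 and C2-C4 measure at that saddle point? At 50% of the stretch of the path in which the bonds change, the electronic energy at B3LYP-D3(BJ)/def2-SVP in the gas phase is 29.9 kcal/mol above the minimum at the reactant end of the path, with C9-C7 at 2.05 Å (bond order 0.49), C2-C4 at 2.05 Å (0.49).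

On its position, the blind forecast that the transition state would be central holds: at the transition state the two forming and breaking bonds stand, on average, at 50% of their change in bond order; under 40% counts as early and over 60% as late, so it is central; the per cent of the stretch measures something else, the place on the way.

Which of C2-C4 and C9-C7 moves first? The blind forecast that C2-C4 would change before C9-C7 along the path stays open: the calculation does not settle it.

And how many stages are there? The forecast that the path would run in one stage holds: the path runs in one stage.

The ring at the saddle point has six atoms, C2, C8, C9, C7, C6 and C4, in a chair.

How high is the climb over that ring? Single energies on the same geometry yield a barrier that comes to 35.6 kcal/mol above the minimum at the reactant end of the path, in electronic energy at ωB97M-V/def2-TZVP//B3LYP-D3(BJ)/def2-SVP in the gas phase. Beside it stands a barrier that comes to 29.9 kcal/mol above the minimum at the reactant end of the path, in electronic energy at B3LYP-D3(BJ)/def2-SVP in the gas phase. The blind forecast of 32.0 kcal/mol for the barrier in electronic energy above the minimum at the reactant end of the path at B3LYP-D3(BJ)/def2-SVP in the gas phase was 2.1 kcal/mol too high.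

The point at 50% of the stretch of the path in which the bonds change is not the path's end: its energy stands 29.8 kcal/mol above the minimum at the product end of the path. The calculation gives a 0.1 kcal/mol reaction energy between the minima at the two ends of the path, in electronic energy at B3LYP-D3(BJ)/def2-SVP in the gas phase.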